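A: Two bonds break in `FC(F)(F)OC[C@:5]1([F:3])[N:9]=[N:8]1>>FC(F)(F)OC[C:5][F:3].[N:9]#[N:8]`: C5-N9 and C5-N8. Nothing new forms as drawn, and N9-N8 is drawn double on the left and triple on the right.

B: What is left on C5 once both are gone?

A: F3 and the methylene arm that carries the trifluoromethoxy group. The drawn three-membered ring of C5, N8 and N9 is gone, and N9 and N8 leave as dinitrogen.

As drawn, from left to right, this step is a loss of dinitrogen from a diazirine to a carbene.

B: Does anything change in the drawing along the arm?

A: The methylene carbon, its oxygen and the trifluoromethyl group are drawn alike on both sides.

B: Where do the structures come from?

A: The saddle point and the minima on both sides were optimised at B3LYP-D3(BJ)/def2-SVP. Every other level is a single point on those structures.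

B: That leaves three questions. How high does the saddle point lie at the level of the optimisation? What does each single point give for that barrier? And what separates the two sides in energy?

A: Start with the barrier. Here the level is B3LYP-D3(BJ)/def2-SVP in the gas phase, energies are told in electronic energy and a barrier is measured from the reactant at its lowest located minimum, save where something else is named. The calculation gives a barrier of 33.8 kcal/mol at B3LYP-D3(BJ)/def2-SVP in the gas phase, in electronic energy, above the reactant at its lowest located minimum.

B: And the next level?

A: That single point yields a barrier of 40.4 kcal/mol at ωB97X-D/def2-SVP//B3LYP-D3(BJ)/def2-SVP in the gas phase, in electronic energy, above the reactant at its lowest located minimum.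

B: The remaining one?

A: There the saddle point stands at a barrier of 33.6 kcal/mol at ωB97M-V/def2-TZVP//B3LYP-D3(BJ)/def2-SVP in the gas phase, in electronic energy, above the reactant at its lowest located minimum.

B: Now the two ends of the path. What does losing dinitrogen cost between the diazirine and the separated carbene and dinitrogen?

A: The level of the optimisation has a 12.1 kcal/mol reaction energy at B3LYP-D3(BJ)/def2-SVP in the gas phase, in electronic energy, between the separate, relaxed molecules of the two sides. The first single point gives a 15.0 kcal/mol reaction energy at ωB97X-D/def2-SVP//B3LYP-D3(BJ)/def2-SVP in the gas phase, in electronic energy, between the separate, relaxed molecules of the two sides. The second comes to a 5.8 kcal/mol reaction energy at ωB97M-V/def2-TZVP//B3LYP-D3(BJ)/def2-SVP in the gas phase, in electronic energy, between the separate, relaxed molecules of the two sides.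

B: Back to the barriers, then, in that order of levels. What separates each single point from the level of the optimisation?

A: Take the first of them. With B3LYP-D3(BJ)/def2-SVP as the reference, ωB97X-D/def2-SVP//B3LYP-D3(BJ)/def2-SVP gives a barrier, counted from the reactant at its lowest located minimum, that is 6.6 kcal/mol higher, in electronic energy in the gas phase.

B: And the second?

A: With B3LYP-D3(BJ)/def2-SVP as the reference, ωB97M-V/def2-TZVP//B3LYP-D3(BJ)/def2-SVP moves the barrier, counted from the reactant at its lowest located minimum, by no more than 0.2 kcal/mol, in electronic energy in the gas phase: the two values count as about the same.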